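`C/[N:4]=[N+:9](\C)[N-:2]c1ccccc1.FC(F)(F)[C:6]#[CH:7]>>C[N:4]1[N:9](C)[N:2](c2ccccc2)[C:6](C(F)(F)F)=[CH:7]1`

`C/[N:4]=[N+:9](\C)[N-:2]c1ccccc1.CS[C:6]#[CH:7]>>CS[C:6]1=[CH:7][N:4](C)[N:9](C)[N:2]1c1ccccc1`

The two reactions shown share their class: either one, taken from left to right as drawn, is a 1,3-dipolar cycloaddition of an azimine to an alkyne.

One swap separates the two: the group on C6 of the alkyne is trifluoromethyl in the trifluoromethyl member and methylthio in the methylthio member. Left-hand side, both members: the azimine `C/[N:4]=[N+:9](\C)[N-:2]c1ccccc1`, a chain of three nitrogens. N4 carries a methyl group and is double-bonded to N9; N9 carries the other methyl group and the formal plus charge; N2 carries the phenyl ring and the formal minus charge. Beside it stands the alkyne, `FC(F)(F)[C:6]#[CH:7]` in the trifluoromethyl member and `CS[C:6]#[CH:7]` in the methylthio member, with C6 triple-bonded to C7 and a hydrogen on C7. Right-hand side: one molecule, `C[N:4]1[N:9](C)[N:2](c2ccccc2)[C:6](C(F)(F)F)=[CH:7]1` in the trifluoromethyl member and `CS[C:6]1=[CH:7][N:4](C)[N:9](C)[N:2]1c1ccccc1` in the methylthio member, a five-membered ring of N4, N9, N2, C6 and C7, with no formal charges left. Two bonds are new, the same in both members: N4-C7 and N2-C6. They close the ring. N4-N9 drops to a single bond. C6-C7 is a triple bond on the left-hand side and a double bond on the right-hand side. The changed group stands directly on C6 on both sides, an atom whose bonds change: an alkyne carbon on the left-hand side, a ring carbon bonded to N2 on the right-hand side. It is attached through carbon in the trifluoromethyl member and through sulfur in the methylthio member.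

Right-hand side less left-hand side, taken between the separate, relaxed molecules of the two sides: that is either member's reaction energy; gas phase and electronic energy are common to the four reaction energies; lower means more negative or less positive, and a lower member is named only where the two differ by more than 1.0 kcal/mol; at neither level is a structure relaxed again: reactants and products stand as optimised at B3LYP-D3(BJ)/def2-SVP.

The trifluoromethyl member has a reaction energy of -70.8 kcal/mol at B3LYP-D3(BJ)/def2-SVP, the methylthio member one of -67.3 kcal/mol, so that the trifluoromethyl member lies 3.5 kcal/mol lower.

For the reaction energy at B3LYP-D3(BJ)/def2-TZVP the calculation returns -59.8 kcal/mol for the trifluoromethyl member and -56.6 kcal/mol for the methylthio member: the trifluoromethyl member is lower in reaction energy by 3.2 kcal/mol.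

Subtracting the trifluoromethyl member's reaction energy from the methylthio member's gives the energy of a formal exchange: the methylthio member's reaction forwards, the trifluoromethyl member's backwards.

The trifluoromethyl member's reaction energy shifts by +11.0 kcal/mol between B3LYP-D3(BJ)/def2-SVP and B3LYP-D3(BJ)/def2-TZVP; the methylthio member's shifts by +10.7 kcal/mol; the difference was +3.5 kcal/mol and becomes +3.2 kcal/mol: a change of 0.3 kcal/mol.

Within the class (570 counted pairs from 377 reactions), 1.1 kcal/mol is the median size of a difference's change, 9.5 kcal/mol that of a reaction energy's shift; in eight pairs out of ten the change is 1.8 kcal/mol or less; a lower member is named at B3LYP-D3(BJ)/def2-SVP in 447 pairs; at B3LYP-D3(BJ)/def2-TZVP that member stays lower in 411, gives way in none, and the call is too close in 36; this pair is part of that count.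

Given a further pair from this class, take the difference as it stands at B3LYP-D3(BJ)/def2-SVP and use that value at B3LYP-D3(BJ)/def2-TZVP: eight pairs out of ten stay within 1.8 kcal/mol; the lower member stays the lower in 411 of 447 pairs that can be ranked; one reaction energy alone shifts by 9.5 kcal/mol in the median, at least double the 1.1 kcal/mol of a difference; whether either level is right in itself, these counts do not say.

Held against that rule, this pair's difference changes by 0.3 kcal/mol, within the rule's 1.8 kcal/mol; the ranking is the same both times: the trifluoromethyl member lies lower at B3LYP-D3(BJ)/def2-SVP and at B3LYP-D3(BJ)/def2-TZVP.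

How often such an estimate holds was counted on some computed cases of the class; for further cases it may hold less often.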